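Two bonds change in `O=c1oc2c(n1CN1CCN(c3ccccc3OC)CC1)[n:6]ccc2.[CH3:1][Cl:8]>>c12n(c(=O)oc1ccc[n+:6]2[CH3:1])CN1CCN(CC1)c1c(OC)cccc1.[Cl-:8]`: N6-C1 forms and C1-Cl8 breaks. C1 is the methyl carbon of the chloromethane. In the product, N6 carries a positive formal charge and bears that methyl group, while Cl8 stands alone with a negative formal charge. As drawn, the step is a halide displacement at carbon by the ring nitrogen of a pyridine-type heteroarene.

One saddle point lies between these two sides. How high is it? Is that height a single number, or does it depend on the kind of energy and on where the count begins?

Which number comes first? Throughout this text, gas-phase electronic energy is meant, measured from the isolated molecules, save where noted. Behind both geometries and energies stands a neural network potential named OrbMol v2. For the attack of N6 on C1, the step faces a barrier of 32.0 kcal/mol, in electronic energy, above the separated molecules. The barrier comes from one initial conformer.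

What becomes of that figure when the bare electronic energy gives way to free energy? The free energy here treats the low modes after Grimme. That treatment places each vibration between an oscillator and a free rotor, and the softer the vibration, the closer to the rotor. The barrier counted from the isolated molecules rises by 12.9 kcal/mol when free energy (Grimme's treatment of low modes, 1 atm and 298 K) takes the place of electronic energy. The same saddle point then carries a barrier of 44.9 kcal/mol, in free energy, above the separate molecules.

Where does the count begin? With two partners, the reactant side offers two zeros: the two molecules apart, or the substrate and the chloromethane held as one pair at an energy minimum. Now the second zero: the step faces a barrier of 37.1 kcal/mol, in electronic energy, above the partners' complex. Counting from the complex of both partners instead of the isolated molecules puts 5.1 kcal/mol on the electronic barrier. With free energy on this zero, the saddle point carries a barrier of 39.1 kcal/mol, in free energy, above the complex of the two partners. The potential was built to copy ωB97M-V/def2-TZVPD.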